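Take an amide group whose carbonyl carbon is bonded to a diene carbon, and read the reaction as drawn: `C=[C:5]([C:3](N)=[O:1])[C:8](=C)C>>C=[C:5]=[C:3](N)[O:1][C:8](=C)C`. In this step a carbon-oxygen bond forms, a carbon-carbon bond breaks, a carbon-carbon single bond becomes a double bond and a carbon-oxygen double bond becomes a single bond; the steps of its class, steps that start from one molecule, taken from two public data sets and computed anew, all share this pattern of bonds between the same elements. Of a structure only the changing bonds, and which of them have an atom in common, decide on membership; 10 non-hydrogen atoms is the largest member's size.

What do you have in the reactant? It is one open-chain diene with two methylene ends. C5 carries one of these ends by a double bond, and it has single bonds to the amide carbon C3 and to C8. C8 carries the other methylene end and a methyl group. C3 carries an amino group and the carbonyl oxygen O1.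

Which atoms react? You need four of them: O1, C3, C5 and C8, a chain with the oxygen at one end and C8 at the other. What happens to C8? C5-C8 breaks and C8-O1 forms: the carbon with its methyl group and methylene end leaves C5 and ends up on the oxygen. What about the two bonds between? C3-C5 rises to a double bond, and C3-O1 drops to a single bond. At the saddle point, these four reacting atoms form a ring of four atoms.

And what is new in the product? It is an allene: C5 now has two double bonds, one to its methylene end and one to C3. C3 bears the amino group and O1, and O1 links C3 to C8.

In this class one molecule passes through the saddle point; level, geometries and harmonic frequencies: B3LYP-D3(BJ)/def2-SVP; an ideal gas, 298.15 K, 1 atm; barriers count from the minimum at the reactant end of the path. To the electronic barrier are added the changes in zero-point energy and thermal enthalpy and the entropy term, which is minus the temperature times the change in entropy. In free energy the barrier of this step reads 89.2 kcal/mol, in electronic energy 91.8 kcal/mol: they differ by the correction, -2.6 kcal/mol. Counted over 244 of the class's steps, the correction has a median of -1.8 kcal/mol; the middle four fifths reach from -3.2 kcal/mol to -0.4 kcal/mol; the step told here lies inside that range. A margin of 1.4 kcal/mol around the electronic barrier less 1.8 kcal/mol took in at least four in five of these steps: keep it for a further step. Here: 90.0 kcal/mol with the median correction, 89.2 kcal/mol by the calculation: 0.8 kcal/mol apart, inside the margin.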